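`C[C:3](=[O:9])[C@H:1](C(F)(F)F)[SiH:4](C)C`

C1 carries a hydrogen, a trifluoromethyl group and a dimethylsilyl group, and it is bonded to the carbonyl carbon C3. C3 bears a methyl group and the carbonyl oxygen O9, and Si4 bears two methyl groups and a hydrogen. The reaction as drawn is `C[C:3](=[O:9])[C@H:1](C(F)(F)F)[SiH:4](C)C>>C/[C:3]([O:9][SiH:4](C)C)=[CH:1]\C(F)(F)F`. As drawn, from left to right, this step is a 1,3-shift of a silyl group from carbon to oxygen. Si4-O9 forms and Si4-C1 breaks in the same step. C1-C3 rises to a double bond, and C3-O9 drops to a single bond.

The forecaster reasoned that the new silicon-oxygen bond would be much stronger than the silicon-carbon bond lost. That surplus should outweigh the cost of trading a carbonyl double bond for a carbon-carbon double bond. The forecaster also thought, mistakenly, that the trifluoromethyl group would gain from conjugation with the new alkene, though this saturated group acts by induction and hyperconjugation instead. The reaction should therefore run clearly downhill. The forecaster pictured silicon bridging C1 and O9 in a cyclic transition state. That bridge was expected to be costly, since silicon would have to span two atoms one carbon apart. Charge building on C1 should be stabilised strongly by the trifluoromethyl group. Silicon should also accept the incoming oxygen readily because it could expand its coordination. The two methyl groups and the hydrogen on silicon were expected to be too small to hinder the approach. The forecaster judged that the barrier would come from a balance of that cost against these assisting effects.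

How high is the saddle point? What follows is electronic energy at ωB97M-V/def2-TZVP on geometries from B3LYP-D3(BJ)/def2-SVP in the gas phase wherever nothing else is named, with each barrier counted from the reactant at its lowest located minimum. The calculation gives a 27.1 kcal/mol barrier in electronic energy above the reactant at its lowest located minimum at ωB97M-V/def2-TZVP//B3LYP-D3(BJ)/def2-SVP in the gas phase. The blind forecast of 28.0 kcal/mol for the barrier in electronic energy above the reactant at its lowest located minimum at ωB97M-V/def2-TZVP//B3LYP-D3(BJ)/def2-SVP in the gas phase came out 0.9 kcal/mol too high, which counts as a hit. From this bare electronic energy the account moves through the thermal terms. Zero-point energy is the vibrational energy that a molecule retains in its lowest vibrational level. Including that term leaves a 26.1 kcal/mol barrier in electronic energy with zero-point energy above the reactant at its lowest located minimum at ωB97M-V/def2-TZVP//B3LYP-D3(BJ)/def2-SVP in the gas phase. Enthalpy comes next, with a 25.9 kcal/mol barrier in enthalpy above the reactant at its lowest located minimum at ωB97M-V/def2-TZVP//B3LYP-D3(BJ)/def2-SVP in the gas phase. Going from electronic energy to enthalpy at B3LYP-D3(BJ)/def2-SVP in the gas phase lowers the barrier, counted from the reactant at its lowest located minimum, by 1.2 kcal/mol. The free energy brings a 26.3 kcal/mol barrier in free energy (harmonic, 1 atm) above the reactant at its lowest located minimum at ωB97M-V/def2-TZVP//B3LYP-D3(BJ)/def2-SVP in the gas phase. Going from electronic energy to free energy (harmonic, 1 atm) at B3LYP-D3(BJ)/def2-SVP in the gas phase moves the barrier, counted from the reactant at its lowest located minimum, by 0.8 kcal/mol, which counts as about the same. Handling the low modes after Grimme yields a 26.4 kcal/mol barrier in free energy (low modes after Grimme, 1 atm) above the reactant at its lowest located minimum at ωB97M-V/def2-TZVP//B3LYP-D3(BJ)/def2-SVP in the gas phase. Going from electronic energy to free energy (low modes after Grimme, 1 atm) at B3LYP-D3(BJ)/def2-SVP in the gas phase moves the barrier, counted from the reactant at its lowest located minimum, by 0.7 kcal/mol, which counts as about the same. The other standard state gives a 26.3 kcal/mol barrier in free energy (harmonic, 1 M) above the reactant at its lowest located minimum at ωB97M-V/def2-TZVP//B3LYP-D3(BJ)/def2-SVP in the gas phase and a 26.4 kcal/mol barrier in free energy (low modes after Grimme, 1 M) above the reactant at its lowest located minimum at ωB97M-V/def2-TZVP//B3LYP-D3(BJ)/def2-SVP in the gas phase.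

The path ends in a reaction energy of -10.0 kcal/mol in electronic energy between the minima at the two ends of the path at ωB97M-V/def2-TZVP//B3LYP-D3(BJ)/def2-SVP in the gas phase. The same two minima have a reaction energy of -7.8 kcal/mol in electronic energy between the minima at the two ends of the path at B3LYP-D3(BJ)/def2-SVP in the gas phase. The separate molecules have a reaction energy of -9.4 kcal/mol in electronic energy between the separate, relaxed molecules of the two sides at ωB97M-V/def2-TZVP//B3LYP-D3(BJ)/def2-SVP in the gas phase. The blind forecast of -13.0 kcal/mol for the reaction energy in electronic energy between the separate, relaxed molecules of the two sides at ωB97M-V/def2-TZVP//B3LYP-D3(BJ)/def2-SVP in the gas phase came out 3.6 kcal/mol too low.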